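`C(=O)(CCCCN1CCCCC1)N(C[CH:3]=[CH2:4])c1[c:1]c(-c2occc2)n[nH]1`

The bond that has to form is C4-C1, and in the structures as drawn none has to break: `C(=O)(CCCCN1CCCCC1)N(C[CH:3]=[CH2:4])c1[c:1]c(-c2occc2)n[nH]1>>C(CCCCN1CCCCC1)(N1c2[c:1]([CH2:4][CH:3]C1)c(-c1occc1)n[nH]2)=O`. The change drawn is a closure of a six-membered ring by an aryl radical onto an allyl group. In the reactant, C1 is the radical centre, a carbon of the pyrazole ring. One of its ring neighbours bears the furan ring, and the other bears the amide nitrogen. That nitrogen holds the allyl group, in which C3 and the terminal carbon C4 share the double bond. It also holds the acyl group, whose chain carries a piperidine ring.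

C4-C3 turns into a single bond in the product, and the radical centre sits on C3 there. The new ring runs through C1, C4, C3, the methylene carbon, the amide nitrogen and the pyrazole carbon next to C1.

How close do C4 and C1 stand at the transition state, and how much has the double bond stretched there? The saddle point shows C4-C1 measuring 2.36 Å at the transition state and C4-C3 at 1.34 Å in the transition structure. Beside these stand C4-C3 at 1.32 Å at the reactant end and C4-C3 at 1.49 Å at the path's product end. The finished ring has C4-C1 at 1.50 Å at the product end.

How high is the climb to that saddle point, and where does the step come out? For what comes next, counting starts at the path's first minimum, in gas-phase electronic energy. A neural network potential named OrbMol v2 yielded both geometries and energies. The computation finds a 5.9 kcal/mol barrier. Closing the ring comes with a reaction energy of -44.0 kcal/mol from the first minimum to the last. The path started from one starting conformer. The potential was trained to match ωB97M-V/def2-TZVPD.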